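In `C=C[C:8]#[N+:7][O-:5].O=C[C:2](Cl)=[CH2:9]>>C=C[C:8]1=[N:7][O:5][C@@:2](Cl)(C=O)[CH2:9]1`, C8-C9 and O5-C2 have to be made, but which bonds are broken?

The step drawn here, read from left to right, is a 1,3-dipolar cycloaddition of a nitrile oxide to an alkene.

Let us take the two molecules on the reactant side one at a time. The nitrile oxide has C8 triply bonded to N7, and a vinyl group stands on C8. N7 bears a formal positive charge and O5, the terminal oxygen, bears a formal negative charge. In the alkene partner, C9 and C2 are joined by a double bond. C9 is a methylene end, while C2 carries a chlorine atom and a formyl group.

On the product side there is one molecule, a five-membered ring made up of C8, N7, O5, C2 and C9, and it has no formal charges. C8-C9 is a new bond from the nitrile carbon to the methylene end of the alkene. O5-C2 is the other new bond, from the oxygen to the carbon bearing the chlorine atom.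

Every atom keeps its link to each neighbour it had, so no pair of atoms comes apart. What goes is multiple bonding: C9-C2 drops to a single bond, and C8-N7, triple on the reactant side, is a double bond in the ring. C2 is a stereocentre in the product, drawn with one configuration.

The level is B3LYP-D3(BJ)/def2-SVP in the gas phase, for geometries and harmonic frequencies too; both reaction energies are taken between the separate, relaxed molecules of the two sides, the reactant side's energy being taken off the product side's; in this class two molecules become one; free energies are for ideal gases at 298.15 K, each species at 1 atm.

The correction of this step is +17.1 kcal/mol: its reaction energy is -44.2 kcal/mol in electronic energy and -27.1 kcal/mol in free energy.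

The entropy term alone comes to +14.6 kcal/mol: the product is one molecule where two moved and turned freely, and that motion is now vibration; beside the entropy term stands +2.5 kcal/mol of zero-point energy and thermal enthalpy.

Leaving the class aside and counting all 22,021 computed steps in which two molecules become one, none larger than 28 non-hydrogen atoms, the correction has a median of +18.1 kcal/mol, and four in five lie between +16.1 kcal/mol and +19.7 kcal/mol; for a step whose class is not counted, that gives: electronic reaction energy plus 18.1 kcal/mol, margin 2.0 kcal/mol. That count is mostly of cycloadditions, though, and a whole class of any kind can lie outside its margin, often at about 15 kcal/mol.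

Among 1,539 counted steps of this class the median correction is +17.3 kcal/mol; +15.4 kcal/mol to +18.5 kcal/mol holds four in five; this step lies inside that range.

For a further step of the class: add 17.3 kcal/mol to its electronic reaction energy to obtain the one in free energy; margin 1.9 kcal/mol, that range's farthest reach from its median; such a margin covers the correction alone and says nothing of how accurate either reaction energy is.

On this step the coarser rule gives -26.1 kcal/mol against -27.1 kcal/mol computed: 1.0 kcal/mol apart, inside the coarser rule's margin of 2.0 kcal/mol.

The class's rule, worked likewise: -44.2 kcal/mol plus 17.3 kcal/mol gives -26.9 kcal/mol, 0.2 kcal/mol from the computed -27.1 kcal/mol, inside the class's margin of 1.9 kcal/mol; here the class's rule comes nearer. On the same geometries the more reliable ωB97M-V/def2-TZVP gives this step an electronic reaction energy of -51.8 kcal/mol.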